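Two bonds have to break in the reaction `FC(F)(F)[C:8]1=[C:2](c2ccncc2)[C@H:5]2CC[C@@H:4]1[C:9]2=[O:6]>>[O+:6]#[C-:9].FC(F)(F)[C:8]1=[CH:4]CC[CH:5]=[C:2]1c1ccncc1`, namely C5-C9 and C4-C9. As drawn, from left to right, this step is a cheletropic loss of carbon monoxide from a cyclic ketone to a diene. The reactant `[O:6]=[C:9]1[C@H:4]2CC[C@@H:5]1[C:2](c1ccncc1)=[C:8]2C(F)(F)F` is a bicyclic ketone. Its six-membered carbocycle runs through C2, C8, C4, two methylene groups and C5, and the carbonyl carbon C9 spans that ring as a one-atom bridge between C4 and C5. The double bond of the ring lies between C2 and C8. C8 bears a trifluoromethyl group, and C2 bears a pyridine ring, attached through the ring carbon opposite its nitrogen. The bridgehead carbons C4 and C5 each carry one hydrogen and are drawn as stereocentres. Between atoms that are apart in the reactant, no bond forms. C5-C2 rises to a double bond, and C8-C4 rises to a double bond, while C2-C8 drops to a single bond. C9-O6 rises to a triple bond. One product, the diene `FC(F)(F)[C:8]1=[CH:4]CC[CH:5]=[C:2]1c1ccncc1`, is a six-membered carbocycle with two conjugated double bonds and no bridge, and its stereocentres at C4 and C5 are gone. The other product, `[C-:9]#[O+:6]`, is carbon monoxide, made up of C9 and O6 and drawn with a negative formal charge on C9 and a positive formal charge on O6. Both reaction energies are differences between the separate, relaxed molecules of the two sides, product side less reactant side; the geometries, the harmonic frequencies and the energies all come from one level, B3LYP-D3(BJ)/def2-SVP in the gas phase; in this class one molecule becomes two; free energies are for ideal gases at 298.15 K, each species at 1 atm. In electronic energy the reaction energy is 11.9 kcal/mol, in free energy -3.0 kcal/mol: this step's correction comes to -14.9 kcal/mol. The entropy term alone comes to -12.2 kcal/mol: two molecules move and turn freely where one did, and what was vibration is now free motion; beside the entropy term stands -2.7 kcal/mol of zero-point energy and thermal enthalpy. Over all 8,144 computed steps in which one molecule becomes two, whatever their class, none larger than 24 non-hydrogen atoms, the median of the corrections is -15.1 kcal/mol and four in five fall between -17.1 kcal/mol and -13.3 kcal/mol; where no class is known, take 15.1 kcal/mol off the electronic reaction energy and keep a margin of 2.0 kcal/mol. That margin comes from the steps counted, most of which lose a small molecule, and does not hold for every class: many steps that split a molecule take off about 18 kcal/mol. Narrowed to this class (454 counted steps) the median correction is -14.8 kcal/mol and four in five fall between -15.3 kcal/mol and -14.1 kcal/mol; this step lies inside that range. On a further step of the class the estimate of the reaction energy in free energy is its electronic reaction energy less 14.8 kcal/mol, give or take 0.7 kcal/mol, that range's farthest reach from its median; the two margins come from how far the corrections scatter; the error of the level itself is in neither. On this step the coarser rule gives -3.2 kcal/mol against -3.0 kcal/mol computed: 0.2 kcal/mol apart, inside the coarser rule's margin of 2.0 kcal/mol. By the class's rule the estimate is 11.9 kcal/mol less 14.8 kcal/mol, or -2.9 kcal/mol: a gap of 0.1 kcal/mol to the computed -3.0 kcal/mol, inside that rule's margin of 0.7 kcal/mol; here the class's rule comes nearer.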